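Look at the reaction as drawn: `O=S(NC[CH2:5]n1nc([N+]([O-])=O)nc1)(=O)Cc1ccccc1.[O:4][N:9]1C(c2c(cccc2)C1=O)=O>>c1n(nc([N+](=O)[O-])n1)[CH:5]CNS(=O)(Cc1ccccc1)=O.c12ccccc1C(=O)[N:9]([OH:4])C2=O`. What sits around the reacting atoms? In the substrate, C5 is a methylene carbon that carries H5. It is bonded to a nitrogen of the triazole ring, and that ring bears a nitro group on one of its carbons. The other neighbour of C5 is a second methylene carbon, which bears the sulfonamide nitrogen, and the sulfur of that group carries a benzyl group. In the phthalimide oxyl, O4 is the oxygen with the unpaired electron. It is bonded to N9, and N9 stands between two carbonyl groups.

The drawing shows a hydrogen atom transfer to the phthalimide N-oxyl radical. Which bonds have to change? C5-H5 breaks and H5-O4 forms. In the product drawn from the substrate, C5 carries the unpaired electron. Two questions are open for you now: how long are these two bonds at the transition state, and how high does the barrier lie?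

Begin with the bond that must break, where the calculation gives C5-H5 at 1.09 Å at the start of the path. What does the transition state look like? It shows H5-O4 measuring 1.16 Å and C5-H5 at 1.39 Å at the saddle point. And the new bond in the product? There you find an H5-O4 separation of 0.98 Å at the product end of the path.

Now turn to N9-O4, the bond right beside the oxygen that takes up H5. How long is it in each picture? The optimised structures have an N9-O4 length of 1.25 Å at the reactant end of the path, N9-O4 at 1.33 Å in the transition structure and N9-O4 at 1.36 Å at the path's product end.

Now for the energies: the scale is gas-phase electronic energy, from the complex of both partners. Both energies and geometries stem from a neural network potential, OrbMol v2. The potential imitates ωB97M-V with def2-TZVPD. Electronic energies were corrected by a small network taught on related steps at the potential's target DFT level. How high is the climb? The step has a 28.5 kcal/mol barrier. And where does the step finish? It comes out with a reaction energy of 11.3 kcal/mol between the minima at either end, where the products lie together as one complex. Just one starting arrangement and conformer of the partners was followed. The electronic energies include no zero-point energy, and a hydrogen moves in this step. Not drawn is a hydrogen bond at the end, from the former H5 to a nitrogen (two bonds from C5).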